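Let us begin at the first glance, at the bridge across the ring in this drawing: `CC(=O)[C@H]1[C@H](N(C)C)[C@@H:9]2[C:2](=O)[O:6][C@H:7]1[CH:5]=[CH:3]2>>O=[C:2]=[O:6].CC(=O)[C@H]1[C@H](N(C)C)[CH:9]=[CH:3][CH:5]=[CH:7]1`. As drawn, from left to right, this step is a retro-Diels-Alder loss of carbon dioxide from the bicyclic adduct of a 2-pyrone and an alkene. The forecaster pictured the bridge leaving as carbon dioxide, while the ring left behind would become a diene.

Before we follow that thought, we read the drawing slowly. The carbon ring on the left has six members. It holds C9, C3, C5, C7, the carbon with the acetyl group and the carbon with the dimethylamino group. C3 and C5 carry the one ring double bond. Across this ring runs a bridge of two atoms, C2 and O6: C2 is the carbonyl carbon bound to C9, and O6 is bound to C7. The acetyl group sits on the saturated carbon next to C7, and the dimethylamino group sits on the saturated carbon next to C9. Neither group stands on a reacting atom.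

Two bonds break, C9-C2 and C7-O6. On the right-hand side C9-C3 rises to a double bond, C5-C7 rises to a double bond and C3-C5 drops to a single bond. O6-C2 gains double-bond character, and C2 leaves with its two oxygens as carbon dioxide. What stays is a six-membered ring with two conjugated double bonds and both substituents in place.

Now the forecaster's reasoning, as far as it reaches the questions we can test. The forecaster reasoned that both bonds had to stretch before the new pi system could form, and it judged the barrier from that stretching. The forecaster thought C9-C2 the weaker sigma bond, and it expected that bond to be the more stretched of the two. The forecaster reasoned that C7-O6 was a polar bond and that O6 could carry partial negative charge. The forecaster expected C7-O6 to be somewhat shorter than C9-C2 at the transition state. The forecaster expected a strong driving force from carbon dioxide and the conjugated diene, and it judged the transition state central, with both bonds already elongated.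

We turn to the calculation and go straight to the saddle point, which has a single imaginary frequency of 502i cm-1. How far apart do the two ends of the bridge stand from the ring there? On the carbon side we start from a C9-C2 distance of 1.53 Å at the reactant end of the path and arrive at a C9-C2 distance of 1.78 Å at the transition state. The forecast of 2.25 Å for C9-C2 was 0.47 Å too long. On the oxygen side we start from a C7-O6 distance of 1.45 Å at the reactant end of the path and arrive at a C7-O6 distance of 2.19 Å at the transition state. The forecast of 2.00 Å for C7-O6 was 0.19 Å too short.

Distances are one reading of this structure, and the bonds themselves are another, where by bond order is meant the Wiberg bond order in the IAO basis, by charge the IAO charge, at B3LYP-D3(BJ)/def2-SVP. Across the bridge we find C9-C2 with a bond order of 0.61 at the transition state and C7-O6 with a bond order of 0.27. Around the ring we write down C9-C3 with a bond order of 1.24, C5-C7 with a bond order of 1.42 and C3-C5 with a bond order of 1.46. In the departing unit we find O6-C2 with a bond order of 1.51.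

How far has each breaking bond come? C9-C2 has made 36% of its change in bond order, and C7-O6 has made 71% of its change in bond order. On average the two breaking bonds stand at 53% of their change in bond order. The blind forecast that the transition state would be central holds: the transition state is central. At the transition state, C7-O6 is further along than C9-C2. The calculation assigns a synchronicity of 0.67 at the transition state. The path runs in one stage, and along the path C7-O6 changes before C9-C2. We also look at the motion across the saddle point itself: of the stretching of the two breaking bonds in the imaginary mode, C9-C2 makes up 62%.

That leaves the height of the climb, and one convention comes first: the level is ωB97M-V/def2-TZVP//B3LYP-D3(BJ)/def2-SVP in the gas phase and the energies are given in electronic energy, unless something else is named; a barrier is counted from the reactant at its lowest located minimum. We take the medium next. Going from the gas phase to a conductor-like polarizable continuum model of acetonitrile at B3LYP-D3(BJ)/def2-SVP, in electronic energy, lowers the barrier, counted from the reactant at its lowest located minimum, by 2.6 kcal/mol. Going from the gas phase to a conductor-like polarizable continuum model of toluene at B3LYP-D3(BJ)/def2-SVP, in electronic energy, lowers the barrier, counted from the reactant at its lowest located minimum, by 1.3 kcal/mol. For the height itself, keeping the structures of the saddle point and of the minima on both sides as B3LYP-D3(BJ)/def2-SVP gave them, the barrier in electronic energy above the reactant at its lowest located minimum in the gas phase is 34.3 kcal/mol at B3LYP-D3(BJ)/def2-SVP, 33.7 kcal/mol at B3LYP/6-31G(d), 41.8 kcal/mol at ωB97X-D/def2-SVP, 39.2 kcal/mol at ωB97X-D/def2-TZVP and 41.2 kcal/mol at ωB97M-V/def2-TZVP. The blind forecast of 30.0 kcal/mol for the barrier in electronic energy above the reactant at its lowest located minimum at ωB97M-V/def2-TZVP//B3LYP-D3(BJ)/def2-SVP in the gas phase was 11.2 kcal/mol too low.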